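At the reactant end of the path, before any bond has started to change, there is one molecule, `COC(=O)C1=C(C(=O)C(F)(F)F)OC(=O)C1=O`. The reaction as drawn, with its reacting atoms labelled, is `COC(=O)[C:3]1=[C:8](C(=O)C(F)(F)F)[O:1][C:2](=[O:7])[C:5]1=[O:10]>>COC(=O)[C:3]([C:8](C(=O)C(F)(F)F)=[O:1])=[C:5]=[O:10].[C-:2]#[O+:7]`. The step drawn here, read from left to right, is a loss of carbon monoxide from a furan-2,3-dione to an alpha-oxoketene.

The reactant holds one ring of five members, four carbons and one oxygen. Going round that ring from the oxygen, O1 is bonded to C2 and C8. C2 carries O7 as a carbonyl group and is bonded onward to C5. C5 carries O10 as a second carbonyl group and is bonded to C3, and C3 is joined to C8 by the double bond of the ring. C2 and C5 are therefore two carbonyl carbons bonded directly to each other. C3 bears a methyl ester group, attached through the carbonyl carbon of the ester. C8 bears a trifluoroacetyl group, a carbonyl carbon that in turn carries a trifluoromethyl group. Both groups stay in place on their carbons in the drawn product.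

Two bonds break in this step: O1-C2 and C2-C5. Both of them end at C2. In the reactant C2 has three neighbours, O1, O7 and C5; in `[C-:2]#[O+:7]`, carbon monoxide, it has O7 alone. C2-O7 rises to a triple bond. O1 has two neighbours in the reactant, C2 and C8, and keeps C8 alone, and O1-C8 rises to a double bond. C8 thereby becomes a ketone carbon, bonded directly to the carbonyl carbon of the trifluoroacetyl group. C3-C8 drops to a single bond. C5 has three neighbours in the reactant, C2, C3 and O10, and keeps C3 and O10. C5-C3 rises to a double bond. The atoms O1, C3, C5, C8 and O10 all stay in the open-chain product `COC(=O)[C:3](=[C:5]=[O:10])[C:8](=[O:1])C(=O)C(F)(F)F`, whose ketene unit is made of C3, C5 and O10. The step starts from one molecule and ends with two, and the ring is gone from both of them.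

Counted from the minimum at the reactant end of the path, the energies are electronic, at B3LYP-D3(BJ)/def2-SVP in the gas phase; how far a bond has come is measured by the share made of its change in Wiberg bond order from end to end of the path. The barrier comes to 19.6 kcal/mol, the reaction energy to +9.9 kcal/mol. The saddle point in numbers: O1-C2 2.09 Å (bond order 0.23) and C2-C5 2.02 Å (bond order 0.40). At the saddle point the two breaking bonds have come 65% of their way on the mean; its class, 158 steps computed alike, has a median of 69%, with eight of ten from 65% to 74%: this step lies at the lower edge of that span. Up to a reaction energy of +18.8 kcal/mol, their median, these steps make up the less uphill half, with saddle points at a median of 67%; the other half at 72%: in this class the bonds have come less far at the saddle points of the less uphill steps; this step is of the less uphill half. Three classes, computed alike and ordered by their median reaction energies, each with that median and, behind it, the median of how far the bonds have come at its saddle points: a diimide reduction of an alkene, 222 steps: -71.4 kcal/mol, 21%; a 1,3-dipolar cycloaddition of an azide to an alkene, 434 steps: -21.0 kcal/mol, 35%; this step's class, 158 steps: +18.8 kcal/mol, 69%. Over the steps of this step's class the bond in O1-C2's place is the further along at the saddle point in 78 of every 100, the one in C2-C5's place in 0; in 22 the two are level or no call can be made; in this step O1-C2 is the further along.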